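`O=c1o[cH:1][cH:9][cH:5][cH:7]1.Fc1c(F)c(F)c([CH:6]=[CH2:2])c(F)c1F`

C7-C2 and C1-C6 are the bonds to be made in `O=c1o[cH:1][cH:9][cH:5][cH:7]1.Fc1c(F)c(F)c([CH:6]=[CH2:2])c(F)c1F>>O=C1O[C@H:1]2[CH:9]=[CH:5][C@@H:7]1[CH2:2][C@H:6]2c1c(F)c(F)c(F)c(F)c1F`.

As drawn, from left to right, this step is a Diels-Alder reaction of a 2-pyrone with an alkene.

What are the two molecules on the left? The pyrone is a six-membered ring of five carbons and one oxygen, a cyclic ester whose carbonyl carbon belongs to the ring. Going round from the ring oxygen to the carbonyl carbon, the ring runs through C1, C9, C5 and C7. Drawn with localised bonds, it has its double bonds at C9-C1 and C7-C5. The other molecule is an alkene with C6 and C2 at its double bond.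

What sits at the reacting atoms? C1 bears the ring oxygen and one hydrogen. C7 bears the carbonyl carbon and one hydrogen. C6 bears a pentafluorophenyl group and one hydrogen, and C2 is a methylene end with two hydrogens.

Which bonds are gone on the right? No atom leaves a partner, and none of the drawn bonds breaks. C9-C1 drops to a single bond, C7-C5 drops to a single bond, and C2-C6 drops to a single bond. C5-C9 rises to a double bond.

What stands on the right? The product is one molecule, a bridged bicyclic lactone. C1 and C7 are its bridgeheads, and three bridges link them: the ring oxygen with the carbonyl carbon, then C9 with C5, then C6 with C2. The drawing gives a defined configuration at C1, C7 and C6.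

All energies are electronic energies in the gas phase; one set of geometries, optimised at B3LYP-D3(BJ)/def2-SVP, serves both levels; by reaction energy is meant the difference between the separate, relaxed molecules of the two sides. For this step the calculation gives a reaction energy of -23.1 kcal/mol at B3LYP-D3(BJ)/def2-SVP and of -15.9 kcal/mol at B3LYP-D3(BJ)/def2-TZVP: the reaction energy shifts by +7.2 kcal/mol. In this class, with 317 steps counted, the shift has its median at +7.0 kcal/mol; +6.2 kcal/mol to +8.4 kcal/mol holds eight of ten; this step, one of those counted, lies inside that span. Given a further step of the class, add 7.0 kcal/mol to its reaction energy at B3LYP-D3(BJ)/def2-SVP to estimate the one at B3LYP-D3(BJ)/def2-TZVP, give or take 1.4 kcal/mol (how far that span reaches from its median); the margin tells how well the one level can stand in for the other in this class, not how accurate either is. This step by the rule: -23.1 kcal/mol plus 7.0 kcal/mol comes to -16.1 kcal/mol; at B3LYP-D3(BJ)/def2-TZVP the calculation gives -15.9 kcal/mol, a gap of 0.2 kcal/mol, inside the margin. With the geometries unchanged, a better level, ωB97M-V/def2-TZVP, gives this step a reaction energy of -28.4 kcal/mol.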